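Note to self, on this azide step. Start at the reactant end of the path, before any bond has started to change. Two separate molecules stand there, and the step as drawn runs `C=C[N:4]=[N+:6]=[N-:3].CN(C)[CH:5]=[CH2:7]>>C=C[N:4]1[N:6]=[N:3][CH2:7][C@@H:5]1N(C)C`. As drawn, from left to right, this step is a 1,3-dipolar cycloaddition of an azide to an alkene.

Take the azide, `C=C[N:4]=[N+:6]=[N-:3]`, one atom at a time. N4 holds the vinyl group and is double-bonded to N6. N6 stands in the middle of the chain of nitrogens with a formal positive charge, and it is double-bonded to N3. N3 is the free end of the chain, with a formal negative charge. So one reacting end of the azide has a vinyl group on it, and a carbon-carbon double bond sits right next to N4.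

Now the alkene, `CN(C)[CH:5]=[CH2:7]`. C5 and C7 are joined by the double bond. C5 carries one hydrogen and the dimethylamino group, whose nitrogen holds two methyl groups. C7 is a plain methylene end with two hydrogens.

Next, what has to change. Two new bonds are needed. N4-C5 forms, joining the nitrogen with the vinyl group to the carbon with the dimethylamino group. N3-C7 forms, joining the free end of the azide to the methylene end of the alkene. No bond breaks as drawn. N4-N6 drops to a single bond, and C5-C7 drops to a single bond.

Then the product end, `C=C[N:4]1[N:6]=[N:3][CH2:7][C@@H:5]1N(C)C`. Reading round its ring gives N4, N6, N3, C7, C5, five ring atoms in all, with the bond from C5 back to N4 closing the circuit. N6 and N3 are joined by a double bond in this drawing, and the formal charges of the azide are gone. N4 still holds the vinyl group, whose double bond stays outside the ring. C5 holds its hydrogen and the dimethylamino group and is drawn with a defined configuration. C7 is a ring methylene.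

At the saddle point the reacting atoms N4, N6, N3, C7 and C5 form a ring of five atoms.

A bond's progress is the share made of its change in Wiberg bond order from end to end of the path; the energies, electronic, in the gas phase, at B3LYP-D3(BJ)/def2-SVP, count from the complex of the two partners. The barrier comes to 12.8 kcal/mol, the reaction energy to -20.2 kcal/mol. At the saddle point N4-C5 measures 2.44 Å (bond order 0.17) and N3-C7 measures 1.94 Å (bond order 0.50). At the saddle point the two forming bonds have come 34% of their way on the mean; its class, 434 steps computed alike, has a median of 35%, with eight of ten from 26% to 39%: this step lies inside that span. Up to a reaction energy of -21.0 kcal/mol, their median, these steps make up the more downhill half, with saddle points at a median of 34%; the other half at 37%: in this class the bonds have come less far at the saddle points of the more downhill steps; this step is of the less downhill half. The 87 classes computed alike, cut in three by their median reaction energies: in the most downhill third (-107.9 kcal/mol to -31.5 kcal/mol) the classes' saddle points lie at a median of 27%, in the middle third at 39%, in the third at the uphill end (-9.5 kcal/mol to +39.7 kcal/mol) at 51%; this step's class, at -21.0 kcal/mol, is of the middle third; for related steps textbooks know this direction, the more downhill the earlier the saddle point, as the Hammond postulate. Within 9 points of the median of this step's class: there lie eight of ten or more of its steps, and so much a next step of the class has to allow for; less far the more downhill that next step is.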